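`COc1cccc([C@H:3]([CH:1]=[CH2:9])[O:5][C:4](C(Cl)(Cl)Cl)=[NH:7])c1`

N7-C9 has to be made and O5-C3 has to be broken; a careful sceptic checks even that against the drawing: `COc1cccc([C@H:3]([CH:1]=[CH2:9])[O:5][C:4](C(Cl)(Cl)Cl)=[NH:7])c1>>COc1cccc(/[CH:3]=[CH:1]\[CH2:9][NH:7][C:4](C(Cl)(Cl)Cl)=[O:5])c1`. The step drawn here, read from left to right, is a [3,3]-sigmatropic rearrangement of an allylic imidate to an amide (the Overman type). On the left, C3 carries the ring with the methoxy group, O5 and C1, and C1 is double-bonded to C9. O5 is joined to C4, which carries the trichloromethyl group and is double-bonded to N7. On the right, N7 stands between C4 and C9, O5 is double-bonded to C4, and C3 is double-bonded to C1. The drawing demands further changes: C4-O5 rises to a double bond, N7-C4 drops to a single bond, C3-C1 rises to a double bond and C1-C9 drops to a single bond. Walk the atoms to check this: C3, C1, C9, N7, C4, O5, and back to C3 through the bond that is to break. The drawing leaves open how high the pass is and how these changes are timed.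

Every number needs its terms. Here energies are given in electronic energy at B3LYP-D3(BJ)/def2-SVP in the gas phase, unless something else is named, and a barrier is counted from the minimum at the reactant end of the path. Likewise, the bond orders are of Wiberg's kind, in the IAO basis and the charges are IAO charges.

Where do N7 and C9 stand, and how long is O5-C3, at the first point worth inspecting? At 1% of the stretch of the path in which the bonds change the electronic energy at B3LYP-D3(BJ)/def2-SVP in the gas phase is 17.4 kcal/mol above the minimum at the reactant end of the path, with N7-C9 at 2.69 Å (bond order 0.03), O5-C3 at 1.52 Å (0.82). In the calculation, the path runs in one stage. Do the two bonds change together, or one after the other? Along the path O5-C3 changes before N7-C9. How far along the stretch does each one reach its midpoint? O5-C3 is half changed at 33% of the stretch of the path in which the bonds change, and N7-C9 is half changed at 63% of that stretch.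

And where does the transition state lie? The transition state lies at 42% of that stretch. Is that position early or late, judged by the bonds themselves? Judged by how far the bond changes have come at the transition state, 42% on average (under 40% early, over 60% late), the transition state is central; the per cent of the stretch says where it lies on the way, which is another measure. At this saddle point the reacting atoms form a ring of six atoms, in the chair shape. How high is it? The climb comes out as a barrier of 28.2 kcal/mol in electronic energy above the minimum at the reactant end of the path at B3LYP-D3(BJ)/def2-SVP in the gas phase. Right beside it stands a barrier of 35.7 kcal/mol in electronic energy above the minimum at the reactant end of the path at ωB97M-V/def2-TZVP//B3LYP-D3(BJ)/def2-SVP in the gas phase.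

What do N7-C9 and O5-C3 look like at the saddle point itself? At 42% of the stretch of the path in which the bonds change the electronic energy at B3LYP-D3(BJ)/def2-SVP in the gas phase is 28.2 kcal/mol above the minimum at the reactant end of the path, with N7-C9 at 2.34 Å (bond order 0.22), O5-C3 at 2.03 Å (0.34). At 42% of that stretch the path is not yet at its end: the energy there lies 50.5 kcal/mol above the minimum at the product end of the path. The calculation gives a -22.3 kcal/mol reaction energy in electronic energy between the minima at the two ends of the path at B3LYP-D3(BJ)/def2-SVP in the gas phase.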